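Student: In `C[C:6](N)=[O:2].C[CH2:7][CH:3](C)[NH2:1]>>[H]/[N:1]=[CH:3]/C.C[C:6](N)([OH:2])[CH2:7]C`, which bonds have to be made and broken, and how far can I trust a barrier for a step like this?

Tutor: C7-C6 and H1-O2 have to be made, and C3-C7 and N1-H1 have to be broken. This step is classed by the bonds that change in it: a carbon-carbon bond forms, a hydrogen-oxygen bond forms, a carbon-carbon bond breaks, a hydrogen-nitrogen bond breaks, a carbon-nitrogen single bond becomes a double bond and a carbon-oxygen double bond becomes a single bond; the other members are steps that start from two molecules, taken from a public data set and computed anew, that share this pattern. Of a structure only the changing bonds, and which of them have an atom in common, decide on membership; 10 non-hydrogen atoms is the largest member's size.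

Let us take the two molecules in turn. The amide is acetamide: its carbonyl carbon C6 bears a methyl group and an amino group, and O2 is its carbonyl oxygen. The amine is sec-butylamine: C3 bears a hydrogen, a methyl group, the amino nitrogen N1 and the methylene carbon C7, which carries a methyl group of its own. N1 bears two hydrogens, and H1 is one of them.

C7 passes from C3 to C6, and H1 passes from N1 to O2. C3-N1 rises to a double bond, and C6-O2 drops to a single bond. At the saddle point the reacting atoms form a ring of six atoms: N1, H1, O2, C6, C7 and C3.

Two new molecules result. One is an imine, in which N1 bears a single hydrogen and is double-bonded to C3. In the other, C6 now bears an ethyl group, attached through C7, and a hydroxyl group made of O2 and the former H1.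

Both barriers are electronic energies in the gas phase, counted from the separated molecules, on geometries from B3LYP-D3(BJ)/def2-SVP. From M06-2X/def2-TZVP to ωB97M-V/def2-TZVP this step's barrier goes from 83.5 kcal/mol to 85.0 kcal/mol: by +1.5 kcal/mol. Eight of ten of the 98 steps of its class computed alike show a move between +0.6 kcal/mol and +2.7 kcal/mol, with a median of +1.6 kcal/mol: this step lies inside that span. For a next step of this class computed alike, add the class's median to its barrier at M06-2X/def2-TZVP and allow 1.1 kcal/mol either way for the barrier at ωB97M-V/def2-TZVP: the sum lay that near in eight of ten or more of the steps counted. Taken as it is, this step's barrier at M06-2X/def2-TZVP misses the one at ωB97M-V/def2-TZVP by 1.5 kcal/mol; with the median added the sum reads 85.1 kcal/mol and misses by 0.1 kcal/mol: within the allowance. This step belongs to the 98 steps counted.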